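Look at `[CH3:9]/[CH:8]=[C:7]1/N[CH:6]1C` as drawn. It is a three-membered ring of one nitrogen and two carbons, C6 and C7. C6 carries a methyl group and the hydrogen H6. C7 carries a double bond that points out of the ring to C8, and C8 is joined to the methyl carbon C9, which holds H9. The full step with its labels is `C[CH:6]1N/[C:7]1=[CH:8]/[CH3:9]>>C[C:6]1=[C:7]([CH:8]=[CH2:9])N1.[H][H]`.

The products are `[CH2:9]=[CH:8][C:7]1=[C:6](C)N1` and `[H][H]`. To get there, two bonds to hydrogen break, C6-H6 and C9-H9, and one bond forms, H6-H9, which sets the two hydrogens free as a molecule of their own. The carbon chain rearranges along with that. C6-C7 rises to a double bond inside the small ring. C7-C8 drops to a single bond. C9-C8 rises to a double bond, so a vinyl group is left on C7. At the saddle point the reacting atoms form a ring of six atoms: H6, C6, C7, C8, C9 and H9.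

What does it cost to pull two hydrogens off two carbons in one step like this? And how does that figure move when the same optimised structures are handed to another level? Before any energy, the convention: the level is B3LYP-D3(BJ)/def2-SVP in the gas phase and the energies are given in electronic energy, unless something else is named; a barrier is counted from the minimum at the reactant end of the path.

The shifts are told ahead of the barriers. Begin with the dispersion term, which can be switched off while the rest stays as it is: at B3LYP-D3(BJ)/def2-SVP, in electronic energy, the D3(BJ) dispersion term lowers the barrier, counted from the minimum at the reactant end of the path, by 2.5 kcal/mol. Next comes a change of level: set against B3LYP-D3(BJ)/def2-SVP, M06-2X/def2-TZVP//B3LYP-D3(BJ)/def2-SVP raises the barrier, counted from the minimum at the reactant end of the path, by 5.5 kcal/mol, both in electronic energy in the gas phase. For the remaining level, set against B3LYP-D3(BJ)/def2-SVP, ωB97M-V/def2-TZVP//B3LYP-D3(BJ)/def2-SVP raises the barrier, counted from the minimum at the reactant end of the path, by 5.8 kcal/mol, both in electronic energy in the gas phase.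

How high, then, is the climb from `C/C=C1/NC1C` to the saddle point at each level? Going through the levels in that same order, the barrier in electronic energy above the minimum at the reactant end of the path in the gas phase, always with the saddle point and the minima on both sides as optimised at B3LYP-D3(BJ)/def2-SVP, comes to 88.5 kcal/mol at B3LYP-D3(BJ)/def2-SVP, 91.0 kcal/mol at B3LYP/def2-SVP, 94.0 kcal/mol at M06-2X/def2-TZVP and 94.3 kcal/mol at ωB97M-V/def2-TZVP.

What about the energy of the products relative to the starting ring? At the geometry's own level the computed result is a reaction energy in electronic energy between the minima at the two ends of the path at B3LYP-D3(BJ)/def2-SVP in the gas phase that comes to 62.9 kcal/mol. Leaving out the dispersion term, the calculation finds a reaction energy in electronic energy between the minima at the two ends of the path at B3LYP/def2-SVP//B3LYP-D3(BJ)/def2-SVP in the gas phase that comes to 62.5 kcal/mol. The next level in the series yields a reaction energy in electronic energy between the minima at the two ends of the path at M06-2X/def2-TZVP//B3LYP-D3(BJ)/def2-SVP in the gas phase that comes to 61.4 kcal/mol. The series closes with a reaction energy in electronic energy between the minima at the two ends of the path at ωB97M-V/def2-TZVP//B3LYP-D3(BJ)/def2-SVP in the gas phase that comes to 62.7 kcal/mol.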